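For the reaction `CC[N+:2](=[CH2:5])[O-:1].c1coc([C:9]#[N:7])n1>>CC[N:2]1[CH2:5][N:7]=[C:9](c2ncco2)[O:1]1`, how far along its path does the saddle point lie, and where does that stand among the steps of its class?

The ring of atoms in which the bonds change holds five atoms at the saddle point: O1, N2, C5, N7 and C9, named as they run round the ring. The step drawn here, read from left to right, is a 1,3-dipolar cycloaddition of a nitrone to a nitrile.

The nitrone `[CH2:5]=[N+:2]([O-:1])CC` brings three of these atoms, in the chain O1, N2, C5. N2 is drawn with a positive formal charge and O1 with a negative one. C5 is a methylene end, double-bonded to N2 and bearing two hydrogens. N2 bears an ethyl group, joined through that group's own methylene carbon. O1 is terminal, bonded to N2 alone.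

The nitrile `[N:7]#[C:9]c1ncco1` brings the other two atoms, N7 and C9, joined by a triple bond and drawn with no formal charges. N7 is terminal. C9 bears an oxazole ring, joined at the ring carbon that lies between the ring oxygen and the ring nitrogen. That oxazole has five ring atoms: three carbons, one oxygen and one nitrogen.

Two bonds form between the partners. C5-N7 forms between the methylene end and the nitrile nitrogen. O1-C9 forms between the terminal oxygen and the nitrile carbon. C5-N2 drops to a single bond. N7-C9, triple in the nitrile, is drawn double in the product `CC[N:2]1[CH2:5][N:7]=[C:9](c2ncco2)[O:1]1`. N2-O1 is drawn single on both sides of the arrow, and the formal charges on N2 and O1 are gone in the product.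

No atom leaves, and every atom of both partners is found in the product. There N2 bears the ethyl group, O1 and C5. C5 bears its two hydrogens and links N2 to N7. C9 bears O1, N7 and the oxazole ring.

How far a bond has come means the share that it has made of its change in Wiberg bond order between the path's two ends; energies are electronic, at B3LYP-D3(BJ)/def2-SVP, in the gas phase, counted from the complex of the two partners. The step has a barrier of 16.5 kcal/mol and a reaction energy of -18.9 kcal/mol. The saddle point has C5-N7 at 2.07 Å (bond order 0.39) and O1-C9 at 1.86 Å (bond order 0.45). The 57 steps of its class, computed alike, have a median of 40% for how far the two forming bonds have come at the saddle point, and eight of ten lie between 36% and 42%; here it is 40% on the mean: this step lies inside that span. These steps split at their median reaction energy, -16.6 kcal/mol: the more downhill half has its saddle points at a median of 39%, the other half at 41%: in this class the bonds have come less far at the saddle points of the more downhill steps; this step is of the more downhill half. Its class beside two others computed alike, in the order of their median reaction energies; each gives that median and the median of how far the bonds have come at the saddle points: 54 steps of the kind a 1,3-dipolar cycloaddition of a nitrile imine to a carbonyl group: -42.9 kcal/mol, 26%; this step's own class, 57 steps: -16.6 kcal/mol, 40%; 53 steps of the kind a [2+2] cycloreversion of a 4-alkylidene beta-lactone to two ketenes: +24.5 kcal/mol, 57%. Within 4 points of the median of this step's class: there lie eight of ten or more of its steps, and so much a next step of the class has to allow for; less far the more downhill that next step is.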